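How much of this step can one work out from the structures alone: `C[N:7]=[N+:8]=[N-:2].CN(C)C(=O)[CH:1]=[CH2:6]>>CN(C)C(=O)[C@@H:1]1[N:7](C)[N:8]=[N:2][CH2:6]1`?

Good question, so let us take it slowly. A forecaster had the two structures, the bonds that change, the level and the medium in front of it. It had no number from the calculation. The step drawn here, read from left to right, is a 1,3-dipolar cycloaddition of an azide to an alkene. Partner A is `C[N:7]=[N+:8]=[N-:2]`, which bears N2, N7 and N8, and partner B is `[CH2:6]=[CH:1]C(=O)N(C)C`, which bears C1 and C6.

Read the drawing first, with the labels in view. N7 carries the methyl group, and N8 stands between N7 and N2. In partner B, C1 carries the dimethylamide group and C6 is the methylene end. In the product N7 is bonded to C1 and N2 to C6, so a five-membered ring closes. Two bonds form, N7-C1 and N2-C6.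

Here is how the forecaster went on from that drawing. The forecaster mistook N2 for the nucleophilic end of the dipole, which in an azide is the substituted nitrogen, here N7. It reasoned that C6 would be the electrophilic position of the alkene. From that pairing it expected N2-C6 to be clearly the shorter forming bond, and it expected N7-C1 to stay longer. It thought the amide group a weaker acceptor than an ester or a nitrile. It assumed that the methyl group on the azide would offer no strong activation. It reasoned that bending the linear azide would cost energy and slow the step. The forecaster concluded with a figure for the barrier in enthalpy. Both forming bonds should still be clearly longer than in the product, and the azide should be only partly bent. It judged that bond formation at N2-C6 would be appreciable. The forecaster concluded that the transition state would be central.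

Now the calculation, one item at a time, and each item is settled where its number stands. The path runs in one stage.

The optimised transition state has N7-C1 measuring 2.18 Å at the transition state. The forecast of 2.36 Å for N7-C1 came out 0.18 Å too long. The other forming bond shows N2-C6 measuring 2.03 Å. The forecast of 2.12 Å for N2-C6 came out 0.09 Å too long, which counts as a hit. For comparison, keep the finished ring in mind. The closed ring has N7-C1 measuring 1.47 Å at the product end of the path and N2-C6 measuring 1.48 Å.

How far have the bonds come by the transition state? Bond orders are Wiberg bond orders in the IAO basis and charges are IAO charges, at B3LYP-D3(BJ)/def2-SVP. The forming bonds show an N7-C1 bond order of 0.32 at the transition state and an N2-C6 bond order of 0.43. In the azide chain the calculation has an N7-N8 bond order of 1.43 and an N8-N2 bond order of 2.08. The alkene carbons have a C1-C6 bond order of 1.48. N7-C1 stands at 33% of its change in bond order, and N2-C6 stands at 43% of its change in bond order. On average the two forming bonds stand at 38% of their change in bond order. The two forming bonds come with a synchronicity of 0.87 at the transition state. The blind forecast that the transition state would be central does not hold: this is an early transition state.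

Now to the energies. The level is ωB97M-V/def2-TZVP//B3LYP-D3(BJ)/def2-SVP in the gas phase, the energies are given in enthalpy and a barrier is counted from the separated molecules, unless something else is named. Pulling the two molecules into their transition-state shapes has a price. The electronic distortion energy of partner A at B3LYP-D3(BJ)/def2-SVP in the gas phase, 22.7 kcal/mol, is larger than that of partner B, 7.0 kcal/mol. Once distorted, they meet with an electronic interaction energy of -20.0 kcal/mol between the two distorted partners at the transition state at B3LYP-D3(BJ)/def2-SVP in the gas phase.

The frontier orbitals are the next thing to look at. Partner A has the HOMO of partner A at -7.0 eV at B3LYP-D3(BJ)/def2-SVP and the LUMO of partner A at -0.8 eV at B3LYP-D3(BJ)/def2-SVP. Partner B has the HOMO of partner B at -6.5 eV at B3LYP-D3(BJ)/def2-SVP and the LUMO of partner B at -1.1 eV at B3LYP-D3(BJ)/def2-SVP. Across the two molecules, the gap from the HOMO of partner A to the LUMO of partner B at B3LYP-D3(BJ)/def2-SVP, 6.0 eV, and the gap from the HOMO of partner B to the LUMO of partner A at B3LYP-D3(BJ)/def2-SVP, 5.8 eV, are about the same.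

For the step as a whole, the calculation has a reaction energy of -27.5 kcal/mol at ωB97M-V/def2-TZVP//B3LYP-D3(BJ)/def2-SVP in the gas phase, in enthalpy, between the separate, relaxed molecules of the two sides. That leaves the height of the climb, which is the last item on our way through.

With the saddle point and the minima on both sides kept as optimised at B3LYP-D3(BJ)/def2-SVP, the barrier in enthalpy above the separated molecules in the gas phase comes to 10.5 kcal/mol at B3LYP-D3(BJ)/def2-SVP, 14.6 kcal/mol at B3LYP-D3(BJ)/def2-TZVP, 13.2 kcal/mol at PBE0-D3(BJ)/def2-TZVP, 15.5 kcal/mol at ωB97X-D/6-311+G(d,p) and 16.1 kcal/mol at ωB97M-V/def2-TZVP. The blind forecast of 18.5 kcal/mol for the barrier in enthalpy above the separated molecules at ωB97M-V/def2-TZVP//B3LYP-D3(BJ)/def2-SVP in the gas phase came out 2.4 kcal/mol too high.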